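What do the drawn structures say before any energy is asked for? The ketone `CC1C[CH:7](C)[C:9]1=O` is a ring of four carbon atoms. C9 is its carbonyl carbon, and C7 stands next to it, bearing a methyl group and one hydrogen. The carbon on the other side of C9 bears a methyl group as well. The second molecule, `O=[C:6]=[O:2]`, offers its carbon C6 and one of its two oxygen atoms, O2.

The product `CC1C[CH:7](C)[C:6](=O)[O:2][C:9]1=O` is a ring of six atoms in which O2 stands between two carbonyl carbons, C6 and C9. What has to change to get there? C7-C9 breaks, which opens the small ring. C7-C6 forms and C9-O2 forms, so C6 and O2 are set in between the two carbons that were joined. C6-O2 drops to a single bond. At the saddle point the reacting atoms C7, C6, O2 and C9 form a ring of four atoms.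

A sceptic now wants two things settled. How high is the barrier of such an insertion? And how far does the answer depend on the level that is asked?

A number means nothing until its convention is fixed: energies are given in electronic energy at B3LYP-D3(BJ)/def2-SVP in the gas phase, unless something else is named, and a barrier is counted from the separated molecules. That level is also the one at which the structures were optimised; every other level is a single point on them.

Now to the barriers themselves: with the saddle point and the minima on both sides kept as optimised at B3LYP-D3(BJ)/def2-SVP, the barrier in electronic energy above the separated molecules in the gas phase comes to 56.6 kcal/mol at B3LYP-D3(BJ)/def2-SVP, 63.0 kcal/mol at B3LYP/def2-SVP, 59.7 kcal/mol at M06-2X/def2-TZVP and 59.5 kcal/mol at ωB97M-V/def2-TZVP.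

The first two levels of that series share everything but one term. What does this term do here? The answer is that at B3LYP-D3(BJ)/def2-SVP, in electronic energy, the D3(BJ) dispersion term lowers the barrier, counted from the separated molecules, by 6.5 kcal/mol.

What remains is the distance of the other two levels from the geometry's own. For the first of them, going from B3LYP-D3(BJ)/def2-SVP to M06-2X/def2-TZVP//B3LYP-D3(BJ)/def2-SVP, in electronic energy in the gas phase, raises the barrier, counted from the separated molecules, by 3.1 kcal/mol. For the second, going from B3LYP-D3(BJ)/def2-SVP to ωB97M-V/def2-TZVP//B3LYP-D3(BJ)/def2-SVP, in electronic energy in the gas phase, raises the barrier, counted from the separated molecules, by 2.9 kcal/mol.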